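`C1CC1/[CH:1]=[CH:4]/[CH:3]=[CH2:5].O=C[CH:2]=[CH2:6]`

What does exchanging the formyl group on C2 for a nitro group do to the barrier and the transition state of this cycloaddition?

The diene `[CH2:5]=[CH:3]/[CH:4]=[CH:1]/C1CC1` carries a cyclopropyl group on C1, and C5 at its other end is a bare methylene end. Its partner is `[CH2:6]=[CH:2]C=O` in the formyl member and `[CH2:6]=[CH:2][N+](=O)[O-]` in the nitro member. In both partners C6 is a bare methylene end, and C2 holds the group that varies. Two bonds form, C5-C2 and C1-C6, and a new ring of six atoms closes. C3-C4 rises to a double bond, while C5-C3, C4-C1 and C2-C6 each drop to a single bond. The varied group therefore sits directly on an atom that gains a bond, and C6 stands next to it.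

The forecaster thought the cyclopropyl group a mild donor that would raise the filled diene orbital somewhat. It reasoned that the group on C2 should lower the empty orbital of the alkene. The forecaster judged the nitro group the considerably stronger acceptor. It expected the formally positive nitrogen and two oxygens to deplete the alkene further. The forecaster thought repulsion from the nitro oxygens might eat back part of that gain. It still expected the stronger acceptor to give the lower barrier. The forecaster also guessed a size for the difference between the two barriers.

Barriers are counted from the separated molecules; unless something else is named they are given in electronic energy, in the gas phase, at ωB97M-V/def2-TZVP//B3LYP-D3(BJ)/def2-SVP. Concerning the order of the two members, the blind forecast that the nitro member would have the lower barrier holds: the barrier in electronic energy above the separated molecules at ωB97M-V/def2-TZVP//B3LYP-D3(BJ)/def2-SVP in the gas phase for the formyl member, 17.1 kcal/mol, is higher than that for the nitro member, 15.1 kcal/mol. The blind forecast of 2.0 kcal/mol for the gap by which the nitro member would lie below the other, both barriers taken in electronic energy above the separated molecules at ωB97M-V/def2-TZVP//B3LYP-D3(BJ)/def2-SVP in the gas phase, came out exactly right, which counts as a hit. Taking the step from the formyl member to the nitro member, the barrier in electronic energy above the separated molecules at ωB97M-V/def2-TZVP//B3LYP-D3(BJ)/def2-SVP in the gas phase of the nitro member lies 2.0 kcal/mol below that of the formyl member.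

The transition states come next. By bond order is meant the Wiberg bond order in the IAO basis, by charge the IAO charge, at B3LYP-D3(BJ)/def2-SVP. The varied group stands on C2. The next bond to ask about is C5-C2. C5-C2 at the transition state of the nitro member, 2.32 Å, is shorter than that bond at the transition state of the formyl member, 2.41 Å. The other new bond is C1-C6, and C1-C6 at the transition state of the formyl member, 2.10 Å, is shorter than that bond at the transition state of the nitro member, 2.17 Å. Inside the formyl member, C1-C6 at the transition state of the formyl member, 2.10 Å, is shorter than C5-C2, 2.41 Å, and at the transition state of the formyl member, C1-C6 is further along than C5-C2. Inside the nitro member, C5-C2 at the transition state of the nitro member, 2.32 Å, is longer than C1-C6, 2.17 Å. As for the position on the path, the transition state is early in both members.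

Charges on the reacting atoms are the next question. On the atom that bears the group, the charge on C2 at the transition state of the formyl member, -0.19 e, is more negative than that at the transition state of the nitro member, -0.11 e. Its neighbour appears in the calculation as C6 with a charge of -0.25 e at the transition state of the formyl member and C6 with a charge of -0.27 e at the transition state of the nitro member. The two members are about the same in the charge on C5 and the charge on C1, all at the transition state. At the end of the step, the reaction energy in electronic energy between the separate, relaxed molecules of the two sides at ωB97M-V/def2-TZVP//B3LYP-D3(BJ)/def2-SVP in the gas phase for the formyl member, -43.5 kcal/mol, is higher than that for the nitro member, -49.3 kcal/mol.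

Does the barrier go along with the C1-C6 distance at the transition state in this pair?

In this pair the lower barrier in electronic energy above the separated molecules at ωB97M-V/def2-TZVP//B3LYP-D3(BJ)/def2-SVP in the gas phase goes with the longer C1-C6 distance at the transition state.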